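What can be read off the drawings before any energy is asked for? The three-atom partner `[CH:2]#[N+:8][CH2-:5]` carries only hydrogens on its two end carbons, C2 and C5, with N8 between them. The alkene `CO/[CH:9]=[CH:4]/C` has a methoxy group on C9 and a methyl group on C4, on opposite sides of the double bond. In the product `CO[C@H:9]1[CH:2]=[N:8][CH2:5][C@@H:4]1C` a five-membered ring is drawn. C2-C9 forms and C5-C4 forms, while C9-C4 drops to a single bond and C2-N8 drops from a triple to a double bond.

What would one say about the height of the climb from that alone? The forecaster reasoned that an unsubstituted dipole of this sort is high in energy and strongly nucleophilic, so that its additions should cost little. It thought that the methoxy group makes the alkene a poor partner for such a dipole, and that this should push the climb up somewhat. The forecaster judged the methyl group on C4 to add a further small penalty, and it expected this orientation to be slightly disfavoured yet accessible. For the reaction energy the forecaster argued that two pi bonds are traded for two sigma bonds and an imine, so a large release of energy was expected.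

Which number is meant by the barrier has to be settled before any is quoted: barriers are counted from the separated molecules; unless something else is named they are given in electronic energy, in the gas phase, at ωB97M-V/def2-TZVP//B3LYP-D3(BJ)/def2-SVP. On those terms the saddle point shows a barrier in electronic energy above the separated molecules at ωB97M-V/def2-TZVP//B3LYP-D3(BJ)/def2-SVP in the gas phase that comes to 12.8 kcal/mol. Against that value, the blind forecast of 9.0 kcal/mol for the barrier in electronic energy above the separated molecules at ωB97M-V/def2-TZVP//B3LYP-D3(BJ)/def2-SVP in the gas phase was 3.8 kcal/mol too low. The other end of the step comes with a -71.4 kcal/mol reaction energy in electronic energy between the separate, relaxed molecules of the two sides at ωB97M-V/def2-TZVP//B3LYP-D3(BJ)/def2-SVP in the gas phase. The blind forecast of -62.0 kcal/mol for the reaction energy in electronic energy between the separate, relaxed molecules of the two sides at ωB97M-V/def2-TZVP//B3LYP-D3(BJ)/def2-SVP in the gas phase was 9.4 kcal/mol too high.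

From where else can the count start? The two partners form a complex on their way in, and from it the same saddle point has a barrier in electronic energy above the complex of the two partners at ωB97M-V/def2-TZVP//B3LYP-D3(BJ)/def2-SVP in the gas phase that comes to 16.1 kcal/mol. How far apart do the two zeros lie at the level of the geometry itself? There, counted from the complex of the two partners the barrier in electronic energy at B3LYP-D3(BJ)/def2-SVP in the gas phase is 4.1 kcal/mol higher than counted from the separated molecules. One caution: in a basis of this size each partner borrows the other's basis functions once the two are close, which lowers the complex and the transition state by a few kcal/mol against the separated molecules (basis-set superposition).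

What do other levels make of the same geometries? Side by side, with the saddle point and the minima on both sides kept as optimised at B3LYP-D3(BJ)/def2-SVP, the barrier in electronic energy above the separated molecules in the gas phase comes to 10.2 kcal/mol at B3LYP-D3(BJ)/def2-SVP, 8.5 kcal/mol at B3LYP-D3(BJ)/6-31G(d), 11.3 kcal/mol at M06-2X/6-311+G(d,p), 10.3 kcal/mol at PBE0-D3(BJ)/def2-TZVP and 12.8 kcal/mol at ωB97M-V/def2-TZVP. Each can then be held against the geometry's own level. For the smaller basis, set against B3LYP-D3(BJ)/def2-SVP, B3LYP-D3(BJ)/6-31G(d)//B3LYP-D3(BJ)/def2-SVP lowers the barrier, counted from the separated molecules, by 1.6 kcal/mol, both in electronic energy in the gas phase. With another functional, set against B3LYP-D3(BJ)/def2-SVP, M06-2X/6-311+G(d,p)//B3LYP-D3(BJ)/def2-SVP raises the barrier, counted from the separated molecules, by 1.1 kcal/mol, both in electronic energy in the gas phase. And for the third, set against B3LYP-D3(BJ)/def2-SVP, PBE0-D3(BJ)/def2-TZVP//B3LYP-D3(BJ)/def2-SVP moves the barrier, counted from the separated molecules, by 0.1 kcal/mol, which counts as about the same, both in electronic energy in the gas phase.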